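Bonds to make and break, read off `[H]/N=[N+:9](/[C:5]([NH-:8])=[CH2:7])[CH3:1]>>[H]/N=[N:9]/[C:5]([NH:8][CH3:1])=[CH2:7]`: C1-N8 forms and C1-N9 breaks. Its class: steps of two public data sets, computed anew, in which bonds between the same elements form, break and change their order in the same pattern. The reactant `[H]/N=[N+:9](\[CH3:1])[C:5](=[CH2:7])[NH-:8]` carries two formal charges and is neutral overall. N9 is the positive centre. It has three neighbours: C1, which is a methyl carbon, then C5, and a terminal nitrogen with one hydrogen, joined to N9 by a double bond. N8 is the negative centre: it bears one hydrogen and has C5 as its only heavy neighbour. C5 is the hub of the molecule, carrying N9, N8 and the methylene end C7, and it has no hydrogen of its own. So the two nitrogens that exchange the methyl group are both attached to C5, and the reacting atoms run N9, C5, N8, with C1 on the outer end at N9. C1 keeps its three hydrogens and goes from N9 across to N8. Note for later: N8-C5 is drawn as a single bond and C5-C7 as a double bond on each side of the arrow, so the drawing alone says nothing about these two, and I leave them at that. No hydrogen changes its atom in the drawing, and the terminal nitrogen keeps its one hydrogen and its double bond to N9. The product `[H]/N=[N:9]/[C:5](=[CH2:7])[NH:8][CH3:1]` is uncharged. What is new in it: the C1-N8 bond, which leaves N8 as a neutral nitrogen bearing a methyl group, one hydrogen and C5, and N9 as a neutral nitrogen with two neighbours, the terminal nitrogen and C5. Electronic energies in the gas phase, barriers from the minimum at the reactant end of the path; both levels on geometries from B3LYP-D3(BJ)/def2-SVP. 44.9 kcal/mol at M06-2X/def2-TZVP, 42.6 kcal/mol at ωB97M-V/def2-TZVP: this step's barrier moves by -2.3 kcal/mol between the two. Eight of ten of the 59 steps of its class computed alike show a move between -1.8 kcal/mol and +0.6 kcal/mol, with a median of -0.1 kcal/mol: this step lies under the lower end of that span. Between M06-2X/def2-TZVP and ωB97M-V/def2-TZVP the class's median move is small, -0.1 kcal/mol: on a next step of this class computed alike it is the allowance that counts: 1.7 kcal/mol around the barrier at M06-2X/def2-TZVP with the median added, as in eight of ten or more of these steps. For this step the sum is 44.8 kcal/mol and the barrier at ωB97M-V/def2-TZVP 42.6 kcal/mol: 2.2 kcal/mol apart, outside the allowance; with nothing added the two barriers lie 2.3 kcal/mol apart; this step is itself among the 59 steps counted.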